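Groups on and next to the reacting atoms come first, and the step to read them from is `C[O:4][C@@H:6](N)/[N:7]=[CH:5]\C>>C[O:4][C@H:5](C)/[N:7]=[CH:6]\N`. By its class are meant the steps of two public data sets, computed anew, that share its pattern of bonds formed, broken and changed in order between the same elements.

The reactant is a neutral, open-chain imine with no ring and no formal charge on any atom. C6 is a saturated carbon with four different substituents: the methoxy group through O4, an amino group, N7 and one hydrogen, and it is the stereocentre of the reactant as drawn. N7 stands between the two reacting carbons and carries no hydrogen. It has a single bond to C6 and a double bond to C5. C5 carries a methyl group and one hydrogen. The methyl carbon of the methoxy group stays on O4, the amino group stays on C6, and the methyl group stays on C5. None of these three groups is among the reacting atoms, and no hydrogen changes place.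

One molecule enters the step and one isomer of it leaves. The methoxy group changes carbon, from C6 to C5, across N7. C6-O4 breaks and C5-O4 forms, in the same step. C5-N7 drops to a single bond and C6-N7 rises to a double bond. At the saddle point O4, C5, N7 and C6 make up a ring of four atoms.

New in the product, `C[O:4][C@H:5](C)/[N:7]=[CH:6]\N`, is an amidine unit: C6 now bears the amino group, one hydrogen and a double bond to N7. C5 now bears O4, and with the methyl group, one hydrogen and N7 it is the new stereocentre as drawn.

Counted from the minimum at the reactant end of the path: electronic energies, gas phase, geometries from B3LYP-D3(BJ)/def2-SVP throughout. At M06-2X/def2-TZVP this step's barrier is 59.9 kcal/mol, at ωB97M-V/def2-TZVP 56.3 kcal/mol: a move by -3.6 kcal/mol. The class's own record, 72 steps computed alike: a median move of -3.7 kcal/mol, eight of ten from -4.5 kcal/mol to -2.5 kcal/mol: this step lies inside that span. For a next step of this class computed alike: add the class's median to the barrier at M06-2X/def2-TZVP and allow for 1.2 kcal/mol: in eight of ten or more of these steps the sum lay that near the barrier at ωB97M-V/def2-TZVP. This step's own sum, 56.2 kcal/mol, misses its barrier at ωB97M-V/def2-TZVP by 0.1 kcal/mol: within the allowance; taken as it is, the barrier at M06-2X/def2-TZVP misses that at ωB97M-V/def2-TZVP by 3.6 kcal/mol; this step is one of the 72 steps counted.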